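`COC(=O)O[CH:6]=[CH2:4].C1CC1[C:2](=[O:7])[O:9][OH:3]>>COC(=O)O[C@@H:6]1[CH2:4][O:3]1.C1CC1[C:2]([OH:7])=[O:9]`

`COC(=O)O[CH:6]=[CH2:4].Clc1ccc([C:2](=[O:7])[O:9][OH:3])cc1>>COC(=O)O[C@H:6]1[CH2:4][O:3]1.Clc1ccc([C:2]([OH:7])=[O:9])cc1`

The pair shown is made of two reactions of a single class: from left to right as drawn, an epoxidation of an alkene by a peracid (the Prilezhaev reaction) each time.

One thing differs between the two structures: the group on C2, a cyclopropyl ring in the cyclopropyl member and a 4-chlorophenyl ring in the 4-chlorophenyl member, with the chlorine on the ring carbon opposite the one bonded to C2. Left-hand side, both members: an alkene with a C4-C6 double bond, C4 a methylene end and C6 carrying the oxygen of a methyl carbonate group, plus the peracid. In the peracid, C2 bears the carbonyl oxygen O7 and is singly bonded to O9; O9 is bonded to O3, and O3 carries H3. Right-hand side: an epoxide and a carboxylic acid. The epoxide is a three-membered ring of two carbons and one oxygen. Its ring atoms are C4, C6 and O3. New on the right are C4-O3, C6-O3 and H3-O7; O3-H3 and O3-O9 are gone. C4-C6 drops to a single bond. C2-O7 drops to a single bond, and O9-C2 rises to a double bond. O7 is now the hydroxyl oxygen of the acid, O9 its carbonyl oxygen. On the left, the changed group sits directly on C2, an atom whose bonds to O7 and O9 change, and two bonds from C2 through O9 lies O3. On the right, it sits on C2 of the acid, and the epoxide does not carry it.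

Reaction energies are ranked with their signs, the more negative being the lower, and not ranked at 1.0 kcal/mol or less apart; structures are not part of the comparison: reactants and products are the gas-phase ones in both media; one definition serves both members: right-hand side less left-hand side, taken between the separate, relaxed molecules of the two sides; what is compared throughout is the electronic reaction energy at B3LYP-D3(BJ)/def2-SVP.

In the gas phase the reaction energy of the cyclopropyl member is -48.1 kcal/mol and that of the 4-chlorophenyl member -49.1 kcal/mol: a difference of 1.0 kcal/mol, too close to call.

In a conductor-like polarizable continuum model of toluene, -49.7 kcal/mol is computed as the reaction energy of the cyclopropyl member, -50.8 kcal/mol as that of the 4-chlorophenyl member: a difference of 1.1 kcal/mol, and the 4-chlorophenyl member lies lower.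

The difference, the 4-chlorophenyl member's reaction energy less the cyclopropyl member's, is what a formal exchange would cost or give: the 4-chlorophenyl member's reaction forwards together with the cyclopropyl member's backwards.

From the gas phase to the conductor-like model of toluene, -1.6 kcal/mol is the shift of the cyclopropyl member's reaction energy and -1.7 kcal/mol that of the 4-chlorophenyl member's; the difference was -1.0 kcal/mol and becomes -1.1 kcal/mol: a change of 0.1 kcal/mol.

In this class, where 570 pairs of 412 reactions are counted, the median shift of a reaction energy is 1.5 kcal/mol in size, the median change of a difference 0.2 kcal/mol; eight in ten differences change by 0.5 kcal/mol or less; a lower member can be named in the gas phase in 314 pairs: in the conductor-like model of toluene the same member is lower in 302, the other in none, and the call is too close in 12; this pair was itself counted.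

Looking ahead to the next pair of this class, take the difference in the conductor-like model of toluene to be its value in the gas phase: within 0.5 kcal/mol of that value eight times out of ten; of the 314 ranked pairs the ranking survives in 302; the 0.2 kcal/mol of a difference compares with 1.5 kcal/mol for a reaction energy on its own: at least double; the accuracy of the continuum model is not what these counts test.

Carried over unchanged, this pair's difference would be off by 0.1 kcal/mol, within the 0.5 kcal/mol allowed; the call is too close in the gas phase; in the conductor-like model of toluene the lower reaction energy belongs to the 4-chlorophenyl member.

How often such an estimate holds was counted on some computed cases of the class; for further cases it may hold less often.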